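We have two four-membered ring ketones on the board, `O=[C:3]1[CH2:5][CH:7](Br)[CH2:8]1` and `O=[C:3]1[CH2:5][CH:7](C(F)(F)F)[CH2:8]1`, and one thing differs between them: the group on C7 is bromo in one and trifluoromethyl in the other. Everything else is shared. The ring runs C3, C5, C7, C8, with the carbonyl at C3.

Let us read the step off the drawing. Written out for the bromo member, it is `O=[C:3]1[CH2:5][C@@H:7](Br)[CH2:8]1>>O=[C:3]=[CH2:5].Br[CH:7]=[CH2:8]`. Two bonds break, C5-C7 and C8-C3, and the ring opens into two separate molecules. C5-C3 rises to a double bond, and C7-C8 rises to a double bond. The varied group therefore sits directly on a reacting atom, a carbon that gives up one ring bond and ends up in the new alkene.

What does swapping the bromo group for the trifluoromethyl group do to the barrier? How far has each breaking bond come at the transition state? And where does the step end?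

Let us settle the terms for the energies: energies are given in electronic energy at ωB97M-V/def2-TZVP//B3LYP-D3(BJ)/def2-SVP in the gas phase, unless something else is named, and a barrier is counted from the reactant at its lowest located minimum. On the barrier itself, going from the bromo member to the trifluoromethyl member raises the barrier in electronic energy above the reactant at its lowest located minimum at ωB97M-V/def2-TZVP//B3LYP-D3(BJ)/def2-SVP in the gas phase by 2.5 kcal/mol, from 60.7 kcal/mol to 63.2 kcal/mol.

Now the two transition states, one bond at a time. For what comes next, the bond orders are of Wiberg's kind, in the IAO basis, at B3LYP-D3(BJ)/def2-SVP. The group stands on C7. The bond to ask about now is C5-C7, the one that breaks at that carbon. How far has it come in each member, and how far have the two breaking bonds come on average? The two members are about the same in the mean share of their change in bond order that the two breaking bonds have made and the share of its change in bond order that C5-C7 has made, all at the transition state. Set the two breaking bonds against each other, member by member: C5-C7 is further along than C8-C3 at the transition state of the bromo member, and C5-C7 is further along than C8-C3 at the transition state of the trifluoromethyl member.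

That leaves C8-C3, which joins C8, next to the group's carbon, to the carbonyl carbon. How far has this one come? The share of its change in bond order that C8-C3 has made at the transition state of the trifluoromethyl member, 41%, is larger than that at the transition state of the bromo member, 32%.

How evenly do the two bonds change? The synchronicity at the transition state of the trifluoromethyl member, 0.75, is larger than that at the transition state of the bromo member, 0.64. And where on the path does the saddle point lie? The transition state is central in both members.

Where does the step end, with the two products apart? The reaction energy in electronic energy between the separate, relaxed molecules of the two sides at ωB97M-V/def2-TZVP//B3LYP-D3(BJ)/def2-SVP in the gas phase for the trifluoromethyl member, 29.5 kcal/mol, is higher than that for the bromo member, 27.3 kcal/mol.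

Let us put the two barriers side by side once more: the barrier in electronic energy above the reactant at its lowest located minimum at B3LYP-D3(BJ)/def2-SVP in the gas phase for the bromo member, 53.8 kcal/mol, is lower than that for the trifluoromethyl member, 57.7 kcal/mol.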